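We begin with the bonds that have to be made and broken, and for that we need the step on the board: `COC(OC)[C:5]([C:7](C)=[CH2:3])=[N+:4]=[N-:8]>>COC(OC)[C:5]1=[C:7](C)[CH2:3][N:8]=[N:4]1`. C3-N8 forms, and it is the one new bond as drawn; no bond breaks as drawn. C3-C7 and C5-N4 each drop to a single bond, and C7-C5 gains double-bond character. Let us follow the atoms around. The methylene end C3 meets N8, the terminal nitrogen of the diazo group, so a ring closes. In the product the ring runs C5, C7, C3, N8, N4 and back to C5. C5 keeps its dimethoxymethyl group, and C7 keeps its methyl group. The product is a five-membered ring. The step drawn here, read from left to right, is a 1,5-electrocyclisation of a vinyldiazo compound to a 3H-pyrazole.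

What stands open for us? How high is the saddle point on the way to that ring? From which point on the reactant side do we count it? How far does the number move when we keep the structures and change the method? And where does the step land?

One convention goes on the board now: unless the sentence names something else, read every energy as electronic energy at ωB97M-V/def2-TZVP on geometries from B3LYP-D3(BJ)/def2-SVP in the gas phase and every barrier as measured from the reactant at its lowest located minimum. The ring closure faces a 26.8 kcal/mol barrier above the reactant at its lowest located minimum, in electronic energy at ωB97M-V/def2-TZVP//B3LYP-D3(BJ)/def2-SVP in the gas phase.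

Now the starting point. We have one molecule here, so there are no two partners to pull apart. The path does have a starting point of its own, the minimum at its reactant end. Beside our count stands a 26.8 kcal/mol barrier above the minimum at the reactant end of the path, in electronic energy at ωB97M-V/def2-TZVP//B3LYP-D3(BJ)/def2-SVP in the gas phase.

Next we leave the structures alone and turn to the method. One set of structures, the saddle point and the minima on both sides as optimised at B3LYP-D3(BJ)/def2-SVP, gives a barrier in electronic energy above the reactant at its lowest located minimum in the gas phase of 26.6 kcal/mol at B3LYP-D3(BJ)/def2-SVP, 24.5 kcal/mol at B3LYP-D3(BJ)/6-31G(d), 29.5 kcal/mol at M06-2X/6-311+G(d,p), 27.6 kcal/mol at ωB97X-D/6-311+G(d,p) and 26.8 kcal/mol at ωB97M-V/def2-TZVP. We draw arrows from the method of the geometries to three of the others. For the first arrow, in electronic energy in the gas phase, the change from B3LYP-D3(BJ)/def2-SVP to B3LYP-D3(BJ)/6-31G(d)//B3LYP-D3(BJ)/def2-SVP lowers the barrier, counted from the reactant at its lowest located minimum, by 2.1 kcal/mol. For the second arrow, in electronic energy in the gas phase, the change from B3LYP-D3(BJ)/def2-SVP to M06-2X/6-311+G(d,p)//B3LYP-D3(BJ)/def2-SVP raises the barrier, counted from the reactant at its lowest located minimum, by 2.9 kcal/mol. For the third arrow, in electronic energy in the gas phase, the change from B3LYP-D3(BJ)/def2-SVP to ωB97X-D/6-311+G(d,p)//B3LYP-D3(BJ)/def2-SVP moves the barrier, counted from the reactant at its lowest located minimum, by 1.0 kcal/mol: the two values count as about the same.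

That leaves the right-hand side of the board, where the ring stands. The step ends with a reaction energy that comes to -12.4 kcal/mol between the minima at the two ends of the path, in electronic energy at ωB97M-V/def2-TZVP//B3LYP-D3(BJ)/def2-SVP in the gas phase. The closure also shows a reaction energy that comes to -5.6 kcal/mol between the minima at the two ends of the path, in electronic energy at B3LYP-D3(BJ)/def2-SVP in the gas phase.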